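`CO[C:7]1=[C:8](C=O)[C@H:3]2CC[C@@H:4]1[C:9]2=[O:2]>>CO[C:7]1=[CH:4]CC[CH:3]=[C:8]1C=O.[C-:9]#[O+:2]`

`CO[C:7]1=[C:8](OC(F)(F)F)[C@H:3]2CC[C@@H:4]1[C:9]2=[O:2]>>CO[C:7]1=[CH:4]CC[CH:3]=[C:8]1OC(F)(F)F.[C-:9]#[O+:2]`

The pair shown is made of two reactions of a single class: each time, from left to right as drawn, a cheletropic loss of carbon monoxide from a cyclic ketone to a diene.

The single change between the two structures stands on C8: the formyl member carries a formyl group there, attached through its carbon atom, and the trifluoromethoxy member carries a trifluoromethoxy group, attached through its oxygen atom. The left-hand side of each reaction is one bicyclic ketone. Its six-membered carbon ring runs through C3, C8, C7, C4 and two methylene carbons, and the carbonyl carbon C9 is bonded to both C3 and C4 as a one-atom bridge. The right-hand side of each reaction is two molecules: a six-membered carbon ring with two double bonds, and carbon monoxide, made up of C9 and O2. In both members, C3-C9 and C4-C9 are gone. C3-C8 rises to a double bond, and C7-C4 rises to a double bond as well. C8-C7 drops to a single bond. C9-O2, a double bond in the ketone, is a triple bond in carbon monoxide. On the left-hand side, the changed group sits on C8, an atom of two of these changing bonds, and C8 is bonded to C3, one end of the broken C3-C9. On the right-hand side, the group sits on the same atom, now an inner carbon of the diene and one end of the double bond C3-C8.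

Two reaction energies within 1.0 kcal/mol of each other are too close to call; otherwise the more negative one is named as the lower; the same structures, those optimised in the gas phase, are used in both media; both reaction energies are defined alike: the difference between the separate, relaxed molecules of the two sides, with the left-hand side subtracted; the four reaction energies are electronic energies, computed at B3LYP-D3(BJ)/def2-SVP.

For the reaction energy in the gas phase the calculation returns 12.8 kcal/mol for the formyl member and 10.0 kcal/mol for the trifluoromethoxy member: the trifluoromethoxy member is lower in reaction energy by 2.8 kcal/mol.

The formyl member's reaction energy in a conductor-like polarizable continuum model of toluene amounts to 13.4 kcal/mol, the trifluoromethoxy member's to 10.5 kcal/mol; the trifluoromethoxy member's reaction energy is the lower of the two, by 2.9 kcal/mol.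

The difference, the trifluoromethoxy member's reaction energy less the formyl member's, is itself a reaction energy: that of a formal exchange, the trifluoromethoxy member's reaction run forwards and the formyl member's run backwards.

Between the gas phase and the conductor-like model of toluene the shifts in reaction energy are +0.6 kcal/mol for the formyl member, +0.5 kcal/mol for the trifluoromethoxy member; with its sign, the difference is -2.8 kcal/mol before and -2.9 kcal/mol after the change, 0.1 kcal/mol apart.

For this class the count runs over 320 pairs, which draw on 264 reactions: one reaction energy shifts by 1.3 kcal/mol and a pair's difference by 0.2 kcal/mol (median sizes); in eight pairs out of ten the difference changes by 0.4 kcal/mol at most; ranking is possible in the gas phase for 192 pairs: in the conductor-like model of toluene the ranking comes out the same in 178, opposite in none, too close to call in 14; this pair is one of the pairs counted for the class.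

Looking ahead to the next pair of this class, carry the difference in the gas phase over unchanged; eight times out of ten the difference in the conductor-like model of toluene lies within 0.4 kcal/mol of that; the ranking is kept in 178 of 192 ranked pairs; for a single reaction energy the median shift is 1.3 kcal/mol: at least twice a difference's 0.2 kcal/mol; the 0.4 kcal/mol reflects how the differences scatter, not how accurate the continuum model is.

Carried over unchanged, this pair's difference would be off by 0.1 kcal/mol, within the 0.4 kcal/mol allowed; the ranking is the same both times: the trifluoromethoxy member lies lower in the gas phase and in the conductor-like model of toluene.

How often such an estimate holds was counted on some computed cases of the class; for further cases it may hold less often.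

On the same geometries the more reliable ωB97M-V/def2-TZVP gives gas-phase reaction energies of +7.5 kcal/mol for the formyl member and +5.5 kcal/mol for the trifluoromethoxy member.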